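`COC(=O)[N:5]=[N+:8]=[N-:1].C1COC([C:4]#[CH:6])O1`

The question is what happens to the barrier and to the transition state of an azide-alkyne cycloaddition when the group on C4 of the alkyne is exchanged.

As drawn, `COC(=O)[N:5]=[N+:8]=[N-:1].C1COC([C:4]#[CH:6])O1>>COC(=O)[n:5]1[n:8][n:1][c:4](C2OCCO2)[cH:6]1` has a methoxycarbonyl group on N5 of the azide, a hydrogen on C6 of the alkyne and a 1,3-dioxolan-2-yl group on C4. The second member, `COC(=O)[N:5]=[N+:8]=[N-:1].COC(=O)C[C:4]#[CH:6]>>COC(=O)C[c:4]1[n:1][n:8][n:5](C(=O)OC)[cH:6]1`, differs in that one group alone: a (methoxycarbonyl)methyl group stands on C4. Two bonds form in each member, N1-C4 and N5-C6. Both products contain a ring of five atoms. The varied group therefore sits directly on a reacting atom, and its neighbour C6 is the other alkyne carbon that takes up a new bond.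

The forecaster reasoned that the azide was electron-poor and that a more electron-rich alkyne would react faster. The forecaster expected stronger withdrawal from the two oxygens on the dioxolane carbon than from the ester behind its methylene. It thought that N1 would reach C4 less easily past the dioxolane ring than past a slim methylene. The forecaster concluded that the (methoxycarbonyl)methyl member would have the lower barrier and that the gap between the two could be put in figures.

Energies are given in electronic energy at ωB97M-V/def2-TZVP//B3LYP-D3(BJ)/def2-SVP in the gas phase and a barrier is counted from the complex of the two partners, unless something else is named. On the ranking of the two members, the blind forecast that the (methoxycarbonyl)methyl member would have the lower barrier does not hold: the barrier in electronic energy above the complex of the two partners at ωB97M-V/def2-TZVP//B3LYP-D3(BJ)/def2-SVP in the gas phase for the (methoxycarbonyl)methyl member, 27.3 kcal/mol, is higher than that for the 1,3-dioxolan-2-yl member, 25.5 kcal/mol. The blind forecast of 1.5 kcal/mol for the gap by which the (methoxycarbonyl)methyl member would lie below the other, both barriers taken in electronic energy above the complex of the two partners at ωB97M-V/def2-TZVP//B3LYP-D3(BJ)/def2-SVP in the gas phase, came out 3.3 kcal/mol too large. Put as one difference between the members, the barrier in electronic energy above the complex of the two partners at ωB97M-V/def2-TZVP//B3LYP-D3(BJ)/def2-SVP in the gas phase of the 1,3-dioxolan-2-yl member lies 1.8 kcal/mol below that of the (methoxycarbonyl)methyl member.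

The next question is what each transition state looks like. By bond order is meant the Wiberg bond order in the IAO basis, at B3LYP-D3(BJ)/def2-SVP. The varied group stands on C4. The bond to ask about next is N1-C4, with N5-C6 beside it. N1-C4 and N5-C6 are about equally far along at the transition state of the 1,3-dioxolan-2-yl member. N1-C4 and N5-C6 are about equally far along at the transition state of the (methoxycarbonyl)methyl member. The two members are about the same in the mean share of their change in bond order that the two forming bonds have made, the share of its change in bond order that N5-C6 has made, the share of its change in bond order that N1-C4 has made and the synchronicity, all at the transition state. As for where the saddle point sits on the path, the transition state is early in both members.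

Where the step ends is the remaining question. The reaction energy in electronic energy between the minima at the two ends of the path at ωB97M-V/def2-TZVP//B3LYP-D3(BJ)/def2-SVP in the gas phase for the (methoxycarbonyl)methyl member, -60.1 kcal/mol, is higher than that for the 1,3-dioxolan-2-yl member, -62.3 kcal/mol.

A second pair of barriers comes from the method that supplied the geometries. The calculation also yields a barrier for the 1,3-dioxolan-2-yl member of 21.9 kcal/mol in electronic energy above the complex of the two partners at B3LYP-D3(BJ)/def2-SVP in the gas phase. Beside it stands a barrier for the (methoxycarbonyl)methyl member of 23.3 kcal/mol in electronic energy above the complex of the two partners at B3LYP-D3(BJ)/def2-SVP in the gas phase.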